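How high is the barrier of the step between this chlorinated ring and a phenoxide?

The reaction as drawn: `O=C(N/N=C\c1ccccc1)c1c(c2c(c[c:2](c(F)c2)[Cl:3])n(C2CC2)c1)=O.c1[c:8]([O-:1])ccc(F)c1>>c1ccccc1/C=N\NC(=O)c1c(c2c(n(c1)C1CC1)c[c:2](c(F)c2)[O:1][c:8]1ccc(F)cc1)=O.[Cl-:3]`

In kind, the step is an attack by an anionic nucleophile at a halogen-bearing aromatic carbon.

Which bonds have to change? On the left, Cl3 stands on the ring carbon C2 of the substrate, and the formal negative charge of the 4-fluorophenoxide stands on O1, which is bonded to C8. On the right, O1 joins C2 to C8, and Cl3 is a chloride ion. So one bond forms, C2-O1, and one breaks, C2-Cl3.

What surrounds the reacting carbon? One ring neighbour of C2 bears fluorine, and the other bears hydrogen. Opposite C2 in the same ring stands the carbon that bears the ring carbonyl group. What do these surroundings allow at the saddle point, and how long are the two bonds there?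

The computed structure has lengths of 1.83 Å for C2-O1 and 1.77 Å for C2-Cl3 in the transition structure. The structures on either side give C2-Cl3 of length 1.73 Å at the reactant end of the path and a C2-O1 distance of 1.36 Å at the path's end.

How much bond do these distances carry? For this question, the charges and the Wiberg bond orders come from GFN2-xTB. The saddle point carries C2-O1 with a bond order of 0.45 in the transition structure and C2-Cl3 with a bond order of 0.93. The bond that joins O1 to its own ring carries C8-O1 with a bond order of 1.21.

Which partner supplies the electrons for the new bond? The 4-fluorophenoxide has given up charge at the saddle point, and the substrate has taken up charge at the saddle point.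

How high, then, is the climb, and where does the step finish? Behind both energies and geometries stands OrbMol v2, which is a neural network potential. Gas-phase electronic energy is meant, counted from the two partners' complex, except where stated. The calculation shows a barrier of 11.3 kcal/mol. For the whole step, the computed value is a reaction energy of -28.7 kcal/mol between the minima at either end, where the products stay together as one complex. One initial conformer lies behind the barrier. The potential was built to copy ωB97M-V in def2-TZVPD. To agree with DFT on steps of this kind, the energy of the saddle point was lowered by three tenths of a kcal/mol.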